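Student: Which bonds have to be made and which have to be broken in `CC[C:6](CC)([CH2:9]C)[S@@:3](C)=[O:2]>>CC[C:6](CC)=[CH:9]C.C[S:3][OH:2]`?

Tutor: H9-O2 has to be made, while H9-C9 and C6-S3 have to be broken. As drawn, from left to right, this step is a sulfoxide syn elimination. The left side is a single molecule, `CC[C:6](CC)([CH2:9]C)[S@@:3](C)=[O:2]`. Its sulfur, S3, carries a methyl group, O2 through a double bond, and C6, and it is drawn as a stereocentre. Besides S3, C6 carries three ethyl groups. C9 is the methylene carbon of one of these ethyl groups, and it bears a methyl group and two hydrogens, one of them H9. The right side has two molecules. One is the alkene `C[CH:9]=[C:6](CC)CC`, in which C9-C6 rises to a double bond; here C6 carries two ethyl groups, and C9 carries a methyl group and one hydrogen. The other is `C[S:3][OH:2]`, in which the sulfur has two neighbours, the methyl group and the oxygen, and the sulfur-oxygen bond is drawn single. H9 passes from C9 to O2 and stands on that oxygen as its hydrogen.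

By reaction energy is meant the difference between the separate, relaxed molecules of the two sides; one set of geometries, optimised at B3LYP-D3(BJ)/def2-SVP, serves both levels; electronic energies in the gas phase are used throughout. From B3LYP-D3(BJ)/def2-SVP to ωB97M-V/def2-TZVP this step's reaction energy goes from 10.1 kcal/mol to 15.1 kcal/mol; that is a shift of +5.0 kcal/mol. In this class, with 121 steps counted, shifts run from +4.6 kcal/mol to +7.3 kcal/mol in eight cases of ten, with a median of +6.0 kcal/mol; among those counted, this step lies inside that span. On a further step of the class, add 6.0 kcal/mol to its reaction energy at B3LYP-D3(BJ)/def2-SVP to estimate the one at ωB97M-V/def2-TZVP, give or take 1.4 kcal/mol (how far that span reaches from its median); it is the shift's spread that the margin measures: how near either level comes to the true value is another matter. For this step the rule yields 10.1 kcal/mol plus 6.0 kcal/mol, that is 16.1 kcal/mol; the calculation at ωB97M-V/def2-TZVP has 15.1 kcal/mol, 1.0 kcal/mol away, inside the margin; taken over unchanged, the value at B3LYP-D3(BJ)/def2-SVP would lie 5.0 kcal/mol from the one at ωB97M-V/def2-TZVP.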